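The step as drawn is `c1ccc([N-:6][N+:8]#[CH:4])cc1.C[C:5](CC(F)(F)F)=[O:9]>>C[C@@:5]1(CC(F)(F)F)[N:6](c2ccccc2)[N:8]=[CH:4][O:9]1`. Partner A is `[CH:4]#[N+:8][N-:6]c1ccccc1`, which bears C4, N6 and N8, and partner B is `C[C:5](=[O:9])CC(F)(F)F`, which bears C5 and O9.

In partner A a phenyl ring sits on N6, which carries the formal negative charge. N8, with the formal positive charge, stands between N6 and C4, and C4 carries one hydrogen. In partner B the carbonyl carbon C5 bears a methyl group and a methylene group, and that methylene carries the trifluoromethyl group. O9 is the carbonyl oxygen and has no other neighbour.

The step drawn here, read from left to right, is a 1,3-dipolar cycloaddition of a nitrile imine to a carbonyl group.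

Which bonds have to change? C4-O9 forms and N6-C5 forms, so two bonds form. O9-C5 drops to a single bond. C4-N8 is drawn triple in partner A and double in the product. The product holds a ring of five atoms, with the phenyl ring on N6 and both substituents of the ketone on C5.

How far have the two forming bonds come at the transition state? By bond order is meant the Wiberg bond order in the IAO basis, by charge the IAO charge, at B3LYP-D3(BJ)/def2-SVP. The saddle point shows lengths of 2.02 Å for C4-O9 and 2.25 Å for N6-C5 at the transition state. The product has C4-O9 measuring 1.36 Å at the product end of the path and N6-C5 measuring 1.48 Å. In bond order the saddle point has C4-O9 with a bond order of 0.28 at the transition state and N6-C5 with a bond order of 0.26. Among the bonds already drawn in the partners stand C4-N8 with a bond order of 2.19, O9-C5 with a bond order of 1.57 and N8-N6 with a bond order of 1.32.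

Has one of the two new bonds come further than the other? N6-C5 and C4-O9 are about equally far along at the transition state, and the calculation gives a synchronicity of 1.00 at the transition state.

Where between reactants and product does this point lie? On average the two forming bonds stand at 26% of their change in bond order at the transition state, and the transition state is early. Is there an intermediate stage on the way? The path has a single stage.

Which partner gives electrons as the ring forms? Partner A has given up 0.10 e of charge at the transition state, and partner B has taken up 0.10 e of charge at the transition state. Among the frontier orbitals, the gap from the HOMO of partner A to the LUMO of partner B at B3LYP-D3(BJ)/def2-SVP, 4.9 eV, is smaller than the gap from the HOMO of partner B to the LUMO of partner A at B3LYP-D3(BJ)/def2-SVP, 5.9 eV.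

Now the energies. The level is B3LYP-D3(BJ)/def2-TZVP//B3LYP-D3(BJ)/def2-SVP in the gas phase, the energies are given in electronic energy and a barrier is counted from the complex of the two partners, unless something else is named.

How high is the climb to the saddle point? The calculation gives a barrier that comes to 12.1 kcal/mol in electronic energy above the complex of the two partners at B3LYP-D3(BJ)/def2-TZVP//B3LYP-D3(BJ)/def2-SVP in the gas phase.

What does it cost to bend each partner into its shape at the saddle point? The electronic distortion energy of partner A at B3LYP-D3(BJ)/def2-SVP in the gas phase, 17.1 kcal/mol, is larger than that of partner B, 7.1 kcal/mol. The 17.1 kcal/mol of electronic energy to distort partner A, the 7.1 kcal/mol of electronic energy to distort partner B and the electronic interaction energy of -21.6 kcal/mol between them add up to the barrier of 2.6 kcal/mol in electronic energy above the separated molecules at B3LYP-D3(BJ)/def2-SVP in the gas phase.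

Where does the step end? Next comes a -34.7 kcal/mol reaction energy in electronic energy between the minima at the two ends of the path at B3LYP-D3(BJ)/def2-TZVP//B3LYP-D3(BJ)/def2-SVP in the gas phase. B3LYP-D3(BJ)/def2-TZVP puts this step's reaction energy too high: on the same geometries ωB97M-V/def2-TZVP gives -46.1 kcal/mol.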